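On seeing `C/[C:7](N)=[N:3]/[NH:2][N:1]=[O:5]` next to `C[C:7]1(N)[O:5][n:1]2[nH:2][n:3]21`, the forecaster thought of a closure inside one molecule in which new bonds are made and none is given up. The drawn structures show the frame: C7 carries a methyl group and an amino group and is doubly bonded to N3, N3 is joined to N2, N2 bears a hydrogen and is joined to N1, and N1 is doubly bonded to O5. In the product the C7-O5 bond forms and the N1-N3 bond forms. C7, O5, N1 and N3 then make up a four-membered ring, and N1, N2 and N3 a three-membered ring that shares one edge with it.

The forecaster reasoned that the two double bonds add across each other in a way that should be hard to bring about. It reasoned that the two small fused rings would be costly and that the conjugation of the open chain would be given up. In the forecaster's view the methyl and amino groups on C7 would not help the closure. The forecaster argued that the hydrogen on N2 would end on a pyramidal ring nitrogen at a further cost. Nothing was expected to compensate, so the product should lie high above the reactant and the transition state should come late and look like the product. A very high barrier was therefore expected. The forecaster pictured the carbon-oxygen contact at the saddle point as still longer than a single bond. The nitrogen-nitrogen contact was expected to be the shorter of the two, since the forecaster thought that the shared neighbour N2 keeps these atoms close from the start.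

The geometry comes next. At the saddle point the reacting atoms form a ring of four atoms. The optimised structure has a C7-O5 distance of 2.11 Å at the transition state, set against a C7-O5 distance of 1.48 Å at the product end of the path. The blind forecast of 1.95 Å for C7-O5 at the transition state came out 0.16 Å too short. The other closing contact shows an N1-N3 distance of 1.49 Å, beside an N1-N3 distance of 1.47 Å at the product end of the path. For this nitrogen-nitrogen separation, the blind forecast of 1.75 Å for N1-N3 at the transition state came out 0.26 Å too long.

How far has each bond come? Here by bond order is meant the Wiberg bond order in the IAO basis, by charge the IAO charge, at B3LYP-D3(BJ)/def2-SVP. In these terms C7-O5 has made 28% of its change in bond order at the transition state, whereas N1-N3 has made 90% of its change in bond order. The bonds that were already present are described by a C7-N3 bond order of 1.09, an N2-N1 bond order of 0.80 and an N1-O5 bond order of 1.27. The charges at the two ends of the open carbon-oxygen contact can be followed as well. C7 goes from 0.28 e on C7 at the reactant end of the path to 0.37 e on C7 at the transition state. O5 goes from -0.40 e on O5 at the reactant end of the path to -0.51 e on O5 at the transition state. As for the sequence, along the path N1-N3 changes before C7-O5, and along the path the bonds change in one stage. Over both new bonds, on average the two forming bonds stand at 59% of their change in bond order at the transition state. On the place of the saddle point along the path, the blind forecast that the transition state would be late does not hold: this is a central transition state.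

The energies remain, and energies are given in electronic energy at M06-2X/def2-TZVP//B3LYP-D3(BJ)/def2-SVP in the gas phase, unless something else is named, and a barrier is counted from the minimum at the reactant end of the path. The closure has a reaction energy of 46.4 kcal/mol in electronic energy between the minima at the two ends of the path at M06-2X/def2-TZVP//B3LYP-D3(BJ)/def2-SVP in the gas phase. Across the methods, the barrier in electronic energy above the minimum at the reactant end of the path in the gas phase, always with the saddle point and the minima on both sides as optimised at B3LYP-D3(BJ)/def2-SVP, comes to 75.7 kcal/mol at B3LYP-D3(BJ)/def2-SVP, 68.6 kcal/mol at ωB97M-V/def2-TZVP and 70.8 kcal/mol at M06-2X/def2-TZVP. The blind forecast of 65.0 kcal/mol for the barrier in electronic energy above the minimum at the reactant end of the path at M06-2X/def2-TZVP//B3LYP-D3(BJ)/def2-SVP in the gas phase came out 5.8 kcal/mol too low.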